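Read the drawing with care: `CCC[N+:1]([B-:8](F)(F)[CH2:7][CH:4]=[CH2:2])=[CH2:3]>>CCC[N:1]([B:8](F)F)[CH2:3][CH2:2][CH:4]=[CH2:7]`. On the left, B8 carries two fluorine atoms and an allyl chain through C7, and B8 is bonded to N1. N1 carries a propyl group and a double bond to the methylene carbon C3. B8 bears a formal negative charge and N1 a formal positive one. The allyl chain runs from C7 through C4 to its terminal alkene carbon C2. The step drawn here, read from left to right, is a transfer of the allyl group from boron to the imine carbon within the adduct of an allylborane with an imine, over a ring of six, giving an aminoborane.

Which bonds have to change? C2-C3 forms and C7-B8 breaks. C2-C4 drops to a single bond, C4-C7 rises to a double bond and N1-C3 drops to a single bond.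

What has to be known next? How long are the forming and breaking bonds at the saddle point? There the reacting atoms form a ring of six atoms, a chair, with C2-C3 at 2.09 Å and C7-B8 at 1.82 Å at the transition state. Set against the ends of the path, the calculation has a C7-B8 distance of 1.64 Å at the reactant end of the path and a C2-C3 distance of 1.54 Å at the product end of the path.

Distance is one measure and bond order another: bond orders are Wiberg bond orders in the IAO basis and charges are IAO charges, at B3LYP-D3(BJ)/def2-SVP. How far has each bond come? C2-C3 has covered 43% of the way to its product bond order at the transition state, and C7-B8 has covered 30% of the way to its product bond order. The optimised structure has a C2-C3 bond order of 0.44 and a C7-B8 bond order of 0.58. Around N1 it has an N1-C3 bond order of 1.41 and a B8-N1 bond order of 0.86.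

Where between reactant and product does that place the saddle point? Is there an intermediate on the way? The transition state is early, and the path has a single stage.

How high is the climb, and where does the step end? For the energies, unless something else is named, barriers are counted from the minimum at the reactant end of the path and given in electronic energy, in the gas phase, at ωB97M-V/def2-TZVP//B3LYP-D3(BJ)/def2-SVP. The calculation gives an 8.9 kcal/mol barrier at ωB97M-V/def2-TZVP//B3LYP-D3(BJ)/def2-SVP in the gas phase, in electronic energy, above the minimum at the reactant end of the path. The step closes with a -23.3 kcal/mol reaction energy at ωB97M-V/def2-TZVP//B3LYP-D3(BJ)/def2-SVP in the gas phase, in electronic energy, between the minima at the two ends of the path.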